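`C[C@H:6]1[O:3][C:9](=O)[CH2:7][CH:2]=[C:1]1Br`

Two bonds have to break here, C7-C9 and C6-O3, and nothing new has to be made between atoms that start apart. Count the other changes with me: C7-C2 rises to a double bond, C1-C6 rises to a double bond and O3-C9 rises to a double bond, while C2-C1 drops to a single bond.

Where do these bonds sit? The starting molecule is a six-membered ring, and you can draw it as `C[C@H:6]1[O:3][C:9](=O)[CH2:7][CH:2]=[C:1]1Br`. Walk round it: C6 carries the methyl group, O3 joins it to the carbonyl carbon C9, C7 is the ring methylene, and C2 and C1 hold the ring double bond, with the bromine on C1. Every bond of that ring is on our list of changes. The methyl group, the bromine and the carbonyl oxygen are spectators in this list. Out of the ring come `O=C=O` and a diene.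

Where, then, is the fork? It lies in which alkene the C1-C6 double bond becomes. The E-alkene path runs `C[C@H:6]1[O:3][C:9](=O)[CH2:7][CH:2]=[C:1]1Br>>C/[CH:6]=[C:1](/Br)[CH:2]=[CH2:7].O=[C:9]=[O:3]`. The Z-alkene path runs `C[C@@H:6]1[O:3][C:9](=O)[CH2:7][CH:2]=[C:1]1Br>>C/[CH:6]=[C:1](\Br)[CH:2]=[CH2:7].O=[C:9]=[O:3]`, starting from `C[C@@H:6]1[O:3][C:9](=O)[CH2:7][CH:2]=[C:1]1Br`, a drawing that differs at C6 alone. The two starting drawings are mirror images, and either enantiomer can take either path. The same six bonds change on both paths, and the two paths go by the name of their alkene.

What should you ask of each path? Which of the two breaking bonds has come further at the transition state? Where along the path does that transition state stand? How high is the barrier?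

Take the bonds to begin with, and note that charges are IAO charges and bond orders are Wiberg bond orders in the IAO basis, at B3LYP-D3(BJ)/def2-SVP. On the E-alkene path, C6-O3 is further along than C7-C9 at the E-alkene transition state. Now cross the fork: at the Z-alkene transition state, C7-C9 is less advanced than C6-O3. And where do these saddle points stand? In the calculation, the transition state is central in both paths.

Now you are ready for energies, and you need the convention: barriers are counted from the reactant at its lowest located minimum; unless something else is named they are given in electronic energy, in the gas phase, at ωB97M-V/def2-TZVP//B3LYP-D3(BJ)/def2-SVP. Put the two saddle points on that scale and you get this: going from the E-alkene path to the Z-alkene path lowers the barrier in electronic energy above the reactant at its lowest located minimum at ωB97M-V/def2-TZVP//B3LYP-D3(BJ)/def2-SVP in the gas phase by 7.9 kcal/mol, from 51.5 kcal/mol to 43.6 kcal/mol. What is the verdict on the pair? The Z-alkene path is favoured over the E-alkene path, of the paths computed.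

What sets the two transition states apart? Lay their bonds and charges side by side, and the two paths are about the same in the share of its change in bond order that C7-C9 has made, the share of its change in bond order that C6-O3 has made, the charge on C7, the charge on C6, the charge on O3 and the charge on C9, all at the transition state.

Turn next to the product side of each path, where the two dienes part ways: the reaction energy in electronic energy between the separate, relaxed molecules of the two sides at ωB97M-V/def2-TZVP//B3LYP-D3(BJ)/def2-SVP in the gas phase on the E-alkene path, 3.6 kcal/mol, is higher than that on the Z-alkene path, 1.8 kcal/mol.

Finally, put a second pair of barriers beside the first pair, and judge for yourself how the gap looks: the barrier in electronic energy above the reactant at its lowest located minimum at B3LYP-D3(BJ)/def2-SVP in the gas phase on the Z-alkene path, 37.8 kcal/mol, is lower than that on the E-alkene path, 45.1 kcal/mol.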